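`[c:9]1(=[O:5])[nH]c2ccc[n:3][c:4]2[n:1]1-[c:7]1[c:8]2c(cc[cH:10]1)CCC[CH2:6]2`

A cyclic urea fused to a pyridine ring and a benzene ring fused to a saturated carbocycle sit at the ends of the bond N1-C7 in `[c:9]1(=[O:5])[nH]c2ccc[n:3][c:4]2[n:1]1-[c:7]1[c:8]2c(cc[cH:10]1)CCC[CH2:6]2`. The urea nitrogen N1 carries the aryl group, and C7 is the benzene carbon that receives it. The neural network potential OrbMol v2 gave geometries and energies. The motion turns the bicyclic urea and the tetrahydronaphthalene unit against each other about N1-C7, and start and end are drawn alike, with every bond kept. Of the four atoms beside the axis, C9 bears a carbonyl oxygen, C4 belongs to a fused ring, C10 bears a hydrogen and C8 belongs to a fused ring. Each of these atoms carries its own neighbour outward: the pyridine nitrogen N3 is bonded to C4, the aromatic hydrogen H10 lies on C10, and the methylene carbon bonded to C8 bears H6. Along with the carbonyl oxygen O5 on the urea, these are the atoms that stand on the edges of the turning rings. The step is a rotation about the bond between two aromatic rings, through the flat form. Going through the plane brings C4 past C10 and C9 past C8. The drawing leaves several questions open. How far do the rings come into line at the top of the passage? Does the bond N1-C7 stretch there, and does the angle at C7 open? How near do the edge atoms come to each other on each side? What does the passage cost in energy?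

At the transition state the twist of one ring against the other comes to 8°; it is about 65° at the start and about 75° at the end. The torsion C4-N1-C7-C8 is 171° in the transition state. At the saddle point N1-C7 reads 1.47 Å; it is 1.43 Å at the start and 1.43 Å at the end. The angle N1-C7-C8 is 119° at the start, 127° in the transition state and 119° at the end. On the pyridine edge, the ring nitrogen meets the aromatic hydrogen of the benzene ring. At the saddle point, where C4 meets C10, N3···H10 is down to 1.98 Å. On the opposite edge, the urea oxygen meets the methylene group of the saturated ring. On the edge where C9 faces C8, the closest contact at the transition state is O5···H6 at 2.19 Å. The potential was trained to match ωB97M-V/def2-TZVPD. The energies follow from the same calculation as these geometries. The scale is gas-phase electronic energy, from the first minimum. The passage crosses a saddle point 21.8 kcal/mol above the start. One starting conformer underlies the barrier. End minus start is 0.5 kcal/mol, too little to call one the lower. Only this passage was computed, not the one that brings C4 past C8.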